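`CC(=O)N(C)[c:7]1[c:4]([O:1][CH2:6][CH:10]=[CH2:3])[cH:2][cH:11][cH:9][cH:13]1`

Both molecules carry an allyl chain on O1, and O1 sits on the ring carbon C4. The acetyl(methyl)amino member is drawn with its reaction as `CC(=O)N(C)[c:7]1[c:4]([O:1][CH2:6][CH:10]=[CH2:3])[cH:2][cH:11][cH:9][cH:13]1>>CC(=O)N(C)[C:7]1=[CH:13][CH:9]=[CH:11][C@H:2]([CH2:3][CH:10]=[CH2:6])[C:4]1=[O:1]`, and the acetamido member is `[CH2:3]=[CH:10][CH2:6][O:1][c:4]1[cH:2][cH:11][cH:9]cc1NC(C)=O`. As drawn, C2-C3 forms between the end of the chain and the ring carbon beside C4, and O1-C6 breaks.

The amide nitrogen sits on C7, the other ring neighbour of C4. C7 neither forms nor breaks a bond as drawn. The one change stands on that nitrogen: a methyl group in the acetyl(methyl)amino member, a hydrogen in the acetamido member. So the change sits off the reacting atoms, one atom out from C7. Two questions stand open. How high is the barrier in each member? And what happens at the saddle point to each of the two bonds?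

For the energies, what follows is electronic energy at ωB97M-V/def2-TZVP on geometries from B3LYP-D3(BJ)/def2-SVP in the gas phase, with each barrier counted from the reactant at its lowest located minimum, wherever nothing else is named. In the calculation, going from the acetamido member to the acetyl(methyl)amino member raises the barrier in electronic energy above the reactant at its lowest located minimum at ωB97M-V/def2-TZVP//B3LYP-D3(BJ)/def2-SVP in the gas phase by 4.1 kcal/mol, from 36.0 kcal/mol to 40.1 kcal/mol.

Now the saddle points. Charges are IAO charges and bond orders are Wiberg bond orders in the IAO basis, at B3LYP-D3(BJ)/def2-SVP. O1 stands on C4, next to C7, and O1-C6 is the bond to ask about at this point. How does it compare between the members? Across the pair, the two members are about the same in the O1-C6 distance, the charge on C2, the charge on O1, the charge on C6 and the charge on C3, all at the transition state.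

Now C2-C3, the bond that forms. How long is it in each member? In the optimised structures, C2-C3 at the transition state of the acetamido member, 2.28 Å, is longer than that bond at the transition state of the acetyl(methyl)amino member, 2.21 Å.

Within each member, how do the two bonds stand against one another? The acetamido member shows C2-C3 at 2.28 Å and O1-C6 at 2.16 Å at the transition state of the acetamido member, and at the transition state of the acetamido member, O1-C6 is further along than C2-C3. The acetyl(methyl)amino member shows C2-C3 at 2.21 Å and O1-C6 at 2.17 Å at the transition state of the acetyl(methyl)amino member, and at the transition state of the acetyl(methyl)amino member, C2-C3 is less advanced than O1-C6.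

Where along the path does the saddle point stand? Here the transition state is central in both members.

And where does the step end? The reaction energy in electronic energy between the reactant and the product, each at its lowest located minimum at ωB97M-V/def2-TZVP//B3LYP-D3(BJ)/def2-SVP in the gas phase for the acetamido member, 5.1 kcal/mol, is lower than that for the acetyl(methyl)amino member, 10.7 kcal/mol.

Does the C2-C3 distance at the transition state go along with the barrier here?

In this pair the lower barrier in electronic energy above the reactant at its lowest located minimum at ωB97M-V/def2-TZVP//B3LYP-D3(BJ)/def2-SVP in the gas phase goes with the longer C2-C3 distance at the transition state.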